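`[Pd+:6]([c:10]1c(n(n(C)c1CN1CC[N:1](c2ccccc2[O:3]C)CC1)-c1ccccc1)=O)(<-[P:4](C)(C)C)<-[OH:2][B-:8]([OH:9])([c:5]1sccc1)[OH:7]`

Let us start with what stays put on both sides of the step: the five-membered ring with its carbonyl sits on Pd6 through C10, and the side arm on that ring carries the six-membered ring with N1, whose aryl group bears the methoxy oxygen O3. Here is the step on our board: `[Pd+:6]([c:10]1c(n(n(C)c1CN1CC[N:1](c2ccccc2[O:3]C)CC1)-c1ccccc1)=O)(<-[P:4](C)(C)C)<-[OH:2][B-:8]([OH:9])([c:5]1sccc1)[OH:7]>>[Pd:6]([c:5]1cccs1)(<-[OH:2][B:8]([OH:7])[OH:9])([c:10]1c(n(n(C)c1CN1CC[N:1](c2ccccc2[O:3]C)CC1)-c1ccccc1)=O)<-[P:4](C)(C)C`

The step is the transmetalation of an aryl boronate to palladium. Pd6 carries trimethylphosphine through P4. Both energies and geometries stem from a neural network potential named OrbMol v2. On boron we count O2, which also sits on Pd6, and two hydroxy groups carrying H7 and H9. C5 belongs to a thienyl ring. At the start C5 is bound to B8 and already reaches the fourth site on Pd6.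

The blind forecaster saw Pd6 as a square-planar cation balanced by the boronate, with O2 held weakly opposite the strongly donating carbon C10. C5 already lay in loose contact opposite P4, which suggested a well-organized precomplex needing little reorganization, a slide of C5 from boron to palladium through a ring of Pd6, O2, B8 and C5. The electron-rich thienyl group and the strongly electrophilic palladium, with gas-phase charge separation favoring neutralization of cation and anion, pointed to a modest barrier, though not one near zero, since the carbon-boron bond had to stretch substantially and C5 had to rotate toward an in-plane sigma bond. The end form, with a true palladium-carbon sigma bond and a neutral trigonal boron with regained oxygen donation, looked clearly downhill. Some of that gain was judged lost, with C5 opposite the phosphine and O2 a weak donor opposite C10. At the saddle point the forecaster pictured Pd6-C5 only slightly longer than a finished bond and C5-B8 well stretched, a fairly early, synchronous geometry.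

Now we turn to the calculation. Gas-phase electronic energy is meant, counted from the first minimum, except where stated. We find a climb of 9.3 kcal/mol in electronic energy to the saddle point and a barrier of 8.9 kcal/mol in free energy at 298 K, low modes treated after Grimme. The path was followed from one initial conformer. The forecast of 9.0 kcal/mol for the barrier in electronic energy lay 0.3 kcal/mol too low. We also read off a return barrier of 20.1 kcal/mol in electronic energy. Counted from the start, the final form is 10.8 kcal/mol lower in electronic energy; in free energy at 298 K, the end minus the start is -9.0 kcal/mol. For end minus start in electronic energy the guess came to -14.0 kcal/mol, 3.2 kcal/mol too low. The potential approximates ωB97M-V in def2-TZVPD.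

Now we watch the atoms. The bond Pd6-C5 is completed, and C5-B8 is lost. Pd6-C5 goes from 2.35 Å at the start to 2.15 Å in the transition state and to 2.04 Å at the end. The forecast of 2.18 Å for the forming bond at the saddle point was 0.03 Å too long. C5-B8 passes from 1.65 Å at the start to 1.97 Å in the transition structure. For the breaking bond at the transition state the guess was 1.92 Å, 0.05 Å too short. At the start B8-O2 is 1.54 Å, at the saddle point 1.47 Å, at the end 1.40 Å. At the transition state C5 stands opposite P4, and O2 opposite C10. The angle C10-Pd6-C5 reads 96° in the transition state, against 111° at the start and 89° at the end. The angle C10-Pd6-O2 reads 174° in the transition state, against 177° at the start and 170° at the end. At the transition state Pd6-C10 comes to 1.97 Å; it is 1.98 Å at the start and 1.97 Å at the end.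

We finish with the side arm and the hydroxy groups. The contact H9···O3 is 6.0 Å at the start, 5.9 Å in the transition structure and 1.9 Å at the end. The distance H7···N1 is 4.7 Å at the start, 4.5 Å in the transition state and 2.1 Å at the end. No further arrangement of the groups round palladium was computed.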